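Student: What happens at each reacting atom when this nitrone meets this nitrile?

Tutor: Let us begin with the drawing, where the reacting atoms carry their labels: `C=C/[CH:2]=[N+:3](/C)[O-:1].FC(F)(F)[C:4]#[N:5]>>C=C[C@@H:2]1[N:3](C)[O:1][C:4](C(F)(F)F)=[N:5]1`.

As drawn, from left to right, this step is a 1,3-dipolar cycloaddition of a nitrone to a nitrile.

Take the nitrone. C2 bears one hydrogen and a vinyl group, and a double bond joins it to N3. N3 bears a methyl group and a formal positive charge. O1 is a terminal oxygen on N3, with a formal negative charge. The vinyl group has a double bond of its own, which carries no label and stands unchanged in the product.

Now the nitrile. C4 is the carbon of the cyano group, and it bears a trifluoromethyl group with its three fluorines. N5 stands at the end of the triple bond and bears no other group.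

The nitrone offers C2 and O1, with N3 between them, and the nitrile offers its neighbouring atoms C4 and N5. Two bonds form. C2-N5 links the carbon bearing the vinyl group to the nitrile nitrogen, and O1-C4 links the oxygen to the carbon bearing the trifluoromethyl group. In the same step, C2-N3 drops to a single bond and N5-C4 drops to a double bond. N3-O1 is drawn as a single bond on both sides of the arrow.

What is new in the product is a five-membered ring of C2, N3, O1, C4 and N5, drawn with no formal charges. Its C2 is a stereocentre bearing hydrogen and the vinyl group.

Counted from the separated molecules; in this class two molecules meet at the saddle point; all at B3LYP-D3(BJ)/def2-SVP in the gas phase, the geometries and harmonic frequencies too. Zero-point energy is what a molecule's vibrations keep at absolute zero; a barrier takes in its change from starting point to saddle point. This reaction's barrier: 5.5 kcal/mol in electronic energy, 6.8 kcal/mol with zero-point energy; the correction is +1.3 kcal/mol. In the 49 reactions counted for this class the median correction is +1.5 kcal/mol, four in five from +1.1 kcal/mol to +1.7 kcal/mol. A margin of 0.4 kcal/mol around the electronic barrier plus 1.5 kcal/mol took in at least four in five of these reactions: keep it for a further reaction. Here: 7.0 kcal/mol by the sum, 6.8 kcal/mol by the calculation: 0.2 kcal/mol apart, inside the margin.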